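I have `C=C[N:1]=[N+:9]=[N-:2].C[C:7](C1CCC1)=[CH2:3]>>C=C[N:1]1[N:9]=[N:2][C@:7](C)(C2CCC2)[CH2:3]1` in front of me, and I start with the bonds: N1-C3 forms and N2-C7 forms. Nothing is drawn as a bond that breaks outright. N1-N9 drops to a single bond, and C3-C7 drops to a single bond.

As drawn, from left to right, this step is a 1,3-dipolar cycloaddition of an azide to an alkene.

Now I place the atoms. N1 carries the vinyl group. N9 is the middle nitrogen, with the formal plus charge. N2 is the end nitrogen, with the formal minus charge. C3 is the methylene end of the alkene. C7 carries a methyl group and a cyclobutyl ring. In the product, C7 is drawn with four different neighbours: N2, C3, the methyl group and the cyclobutyl ring. That settles the connectivity, and I move on.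

At the saddle point the reacting atoms form a ring of five atoms. That saddle point and the minima on both sides were optimised at B3LYP-D3(BJ)/def2-SVP. I fix those geometries here. Every other level is a single point on them.

Three things are open. How high is the barrier at each level? How far does that number differ from one level to another? What energy separates the two sides of the step at each level? I take these in turn.

I set the ground rules now: the level is B3LYP-D3(BJ)/def2-SVP in the gas phase, the energies are given in electronic energy and a barrier is counted from the separated molecules, unless something else is named.

The shifts come before the barriers themselves. I go through the levels one functional after another, then one basis set after another. I begin with the level that carries the other functional family.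

From B3LYP-D3(BJ)/def2-SVP to ωB97M-V/def2-TZVP//B3LYP-D3(BJ)/def2-SVP the barrier, counted from the separated molecules, rises by 6.8 kcal/mol; both barriers are in electronic energy in the gas phase.

Next I keep the basis set and change the functional.

From B3LYP-D3(BJ)/def2-SVP to ωB97X-D/def2-TZVP//B3LYP-D3(BJ)/def2-SVP the barrier, counted from the separated molecules, rises by 8.8 kcal/mol; both barriers are in electronic energy in the gas phase.

Then I keep that functional and change the basis set.

From B3LYP-D3(BJ)/def2-SVP to ωB97X-D/6-311+G(d,p)//B3LYP-D3(BJ)/def2-SVP the barrier, counted from the separated molecules, rises by 5.9 kcal/mol; both barriers are in electronic energy in the gas phase.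

Now I want the barriers, in the same order. My starting point is a 14.6 kcal/mol barrier at B3LYP-D3(BJ)/def2-SVP in the gas phase, in electronic energy, above the separated molecules. The calculation then gives a 21.4 kcal/mol barrier at ωB97M-V/def2-TZVP//B3LYP-D3(BJ)/def2-SVP in the gas phase, in electronic energy, above the separated molecules. I write down a 23.4 kcal/mol barrier at ωB97X-D/def2-TZVP//B3LYP-D3(BJ)/def2-SVP in the gas phase, in electronic energy, above the separated molecules. The list closes with a 20.5 kcal/mol barrier at ωB97X-D/6-311+G(d,p)//B3LYP-D3(BJ)/def2-SVP in the gas phase, in electronic energy, above the separated molecules.

Now I turn to the two ends of the step. One end is the pair of separate reactants. The other is the product, with its two new bonds in place. My starting point here is a reaction energy of -33.1 kcal/mol at B3LYP-D3(BJ)/def2-SVP in the gas phase, in electronic energy, between the separate, relaxed molecules of the two sides. Next I note a reaction energy of -35.4 kcal/mol at ωB97M-V/def2-TZVP//B3LYP-D3(BJ)/def2-SVP in the gas phase, in electronic energy, between the separate, relaxed molecules of the two sides. I write down a reaction energy of -33.0 kcal/mol at ωB97X-D/def2-TZVP//B3LYP-D3(BJ)/def2-SVP in the gas phase, in electronic energy, between the separate, relaxed molecules of the two sides. The list closes with a reaction energy of -36.4 kcal/mol at ωB97X-D/6-311+G(d,p)//B3LYP-D3(BJ)/def2-SVP in the gas phase, in electronic energy, between the separate, relaxed molecules of the two sides.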